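`C/C=[C:1](C)\[C:8](=[C:9](/N)O)[NH2:4]`

In the reactant, C8 carries an amino group through N4, and its neighbour C9 carries a second amino group and a hydroxyl group. C1, the other neighbour of C8, carries a methyl group and a double bond to a carbon that holds one hydrogen and another methyl group. The step as drawn is `C/C=[C:1](C)\[C:8](=[C:9](/N)O)[NH2:4]>>C/C=[C:1](/C)[C:9](N)(O)[C-:8]=[NH2+:4]`. The steps of its class are taken from two public data sets and computed anew: those in which the same pattern of bonds between the same elements forms, breaks and changes in order. Both sides of this step have the same atoms, so the step is an isomerisation. The reactant has no ring and no formal charge, and it has two carbon-carbon double bonds, one of them between C8 and C9. None of the three carbons C1, C8 and C9 bears a hydrogen, and N4 bears two. In this step the alkenyl group built around C1 passes from C8 to the neighbouring C9. C8-C1 breaks and C9-C1 forms, while C1 keeps its methyl group and its double bond. At the saddle point C1, C8 and C9 form a three-membered ring, and C8-N4 lies outside that ring. C9-C8 drops to a single bond, and C8-N4 rises to a double bond. In the product C9 has four single bonds, to C1, C8, its amino group and its hydroxyl group. C8 now bears only C9 and N4 and is drawn with a formal negative charge, and N4 keeps its two hydrogens and is drawn with a formal positive charge. Geometries from B3LYP-D3(BJ)/def2-SVP; on them electronic energies in the gas phase, barriers from the minimum at the reactant end of the path. +0.1 kcal/mol: by so much this step's barrier moves from B3LYP/def2-SVP, 72.2 kcal/mol, to B3LYP-D3(BJ)/def2-SVP, 72.3 kcal/mol. Over 116 steps of the class, computed alike, that change has a median of -0.1 kcal/mol; its middle eight tenths run from -0.6 kcal/mol to +0.3 kcal/mol: this step lies inside that span. The class's median move, -0.1 kcal/mol, is small: what counts on a next step of this class computed alike is the allowance: the barrier at B3LYP/def2-SVP with the median added came within 0.5 kcal/mol of the barrier at B3LYP-D3(BJ)/def2-SVP in eight of ten or more of these steps. For this step the sum is 72.1 kcal/mol and the barrier at B3LYP-D3(BJ)/def2-SVP 72.3 kcal/mol: 0.2 kcal/mol apart, within the allowance; with nothing added the two barriers lie 0.1 kcal/mol apart; this step is one of the 116 steps counted.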